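`C=[C:9]([NH2:4])[N:1](O)[C:5](C)=O`

Four atoms make up the ring of reacting atoms at the saddle point: N1, C5, N4 and C9. In the reactant `C=[C:9]([NH2:4])[N:1](O)[C:5](C)=O`, C9 carries the amino nitrogen N4 and is also bonded to N1, the nitrogen that bears the hydroxyl group and the acetyl carbon C5. N4 and C5 are both neighbours of the N1-C9 link, yet they share no bond of their own. The step changes that. C5-N4 forms, N1-C5 breaks and C9-N4 breaks, all in the same step. The acetyl group thereby passes from one nitrogen to the other and leaves with it as `C[C:5](=O)[NH2:4]`. What remains is `C=[C:9]=[N:1]O`, in which N1-C9 rises to a double bond, so that C9 now holds two double bonds, one to the terminal methylene carbon and one to N1.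

The saddle point and the minima on both sides of it were optimised at B3LYP-D3(BJ)/def2-SVP in the gas phase; the other two levels considered are single points on those structures. The convention for what comes next is this: unless something else is named, an energy here is an electronic energy at B3LYP-D3(BJ)/def2-SVP in the gas phase, and a barrier is counted from the minimum at the reactant end of the path.

Two questions are open for this case. How much does the barrier of this acyl transfer move when the level is changed, and how high does it stand at each level?

The shifts come before the barriers. For M06-2X, the calculation gives a clear statement: in electronic energy in the gas phase, the change from B3LYP-D3(BJ)/def2-SVP to M06-2X/def2-TZVP//B3LYP-D3(BJ)/def2-SVP moves the barrier, counted from the minimum at the reactant end of the path, by 0.4 kcal/mol, which counts as about the same. For the second single-point level the corresponding result is that in electronic energy in the gas phase, the change from B3LYP-D3(BJ)/def2-SVP to ωB97M-V/def2-TZVP//B3LYP-D3(BJ)/def2-SVP moves the barrier, counted from the minimum at the reactant end of the path, by 0.5 kcal/mol, which counts as about the same.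

The barriers themselves can then be set side by side in the same order of levels. According to the calculations, the barrier in electronic energy above the minimum at the reactant end of the path in the gas phase, always with the saddle point and the minima on both sides as optimised at B3LYP-D3(BJ)/def2-SVP, comes to 62.2 kcal/mol at B3LYP-D3(BJ)/def2-SVP, 62.6 kcal/mol at M06-2X/def2-TZVP and 61.7 kcal/mol at ωB97M-V/def2-TZVP.

The remaining question is where the pair of products lies relative to the reactant minimum. At the geometry's own level the calculation gives a reaction energy in electronic energy between the minima at the two ends of the path at B3LYP-D3(BJ)/def2-SVP in the gas phase that comes to 13.9 kcal/mol. The M06-2X single points yield a reaction energy in electronic energy between the minima at the two ends of the path at M06-2X/def2-TZVP//B3LYP-D3(BJ)/def2-SVP in the gas phase that comes to 15.8 kcal/mol. The last level yields a reaction energy in electronic energy between the minima at the two ends of the path at ωB97M-V/def2-TZVP//B3LYP-D3(BJ)/def2-SVP in the gas phase that comes to 15.3 kcal/mol.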